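Two bonds have to form and one has to break in `[CH:3]#[CH:1].c1ccc2c(c1)O[B:5]([Cl:4])O2>>c1ccc2c(c1)O[B:5](/[CH:3]=[CH:1]\[Cl:4])O2`: C3-B5 and C1-Cl4 form, and B5-Cl4 breaks. Cl4 moves from B5 to C1, and the triple bond C3-C1 ends up as a double bond. The benzene ring and the two oxygens on boron stay as drawn on both sides. The step drawn here, read from left to right, is a haloboration of an alkyne, boron and the halogen adding to one side over four centres.

Now take the saddle point of this step. How high is its barrier? Is that one number or several? And from which point do you count it?

You need a convention before any number: barriers are counted from the separated molecules; unless something else is named they are given in electronic energy, in the gas phase, at ωB97M-V/def2-TZVP//B3LYP-D3(BJ)/def2-SVP. On that footing, the calculation arrives at a barrier in electronic energy above the separated molecules at ωB97M-V/def2-TZVP//B3LYP-D3(BJ)/def2-SVP in the gas phase that comes to 32.1 kcal/mol.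

Now walk through the kinds of energy, one at a time. Zero-point energy is the vibrational energy that a molecule keeps even at absolute zero. With that term included, you get a barrier in electronic energy with zero-point energy above the separated molecules at ωB97M-V/def2-TZVP//B3LYP-D3(BJ)/def2-SVP in the gas phase that comes to 32.3 kcal/mol. What does enthalpy make of the same saddle point? You find a barrier in enthalpy above the separated molecules at ωB97M-V/def2-TZVP//B3LYP-D3(BJ)/def2-SVP in the gas phase that comes to 31.5 kcal/mol. Next comes free energy, and here the calculation has a barrier in free energy (harmonic, 1 atm) above the separated molecules at ωB97M-V/def2-TZVP//B3LYP-D3(BJ)/def2-SVP in the gas phase that comes to 41.9 kcal/mol. Does the treatment of the low modes matter? Treat them separately and you reach a barrier in free energy (low modes after Grimme, 1 atm) above the separated molecules at ωB97M-V/def2-TZVP//B3LYP-D3(BJ)/def2-SVP in the gas phase that comes to 42.2 kcal/mol. Last comes the standard state. With the harmonic modes you arrive at a barrier in free energy (harmonic, 1 M) above the separated molecules at ωB97M-V/def2-TZVP//B3LYP-D3(BJ)/def2-SVP in the gas phase that comes to 40.0 kcal/mol. With the low modes after Grimme you have a barrier in free energy (low modes after Grimme, 1 M) above the separated molecules at ωB97M-V/def2-TZVP//B3LYP-D3(BJ)/def2-SVP in the gas phase that comes to 40.3 kcal/mol.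

All of these count from the separated molecules. But the two partners also form a complex at the reactant end of the path, and that minimum is a starting point of its own. What happens if you count from there? In electronic energy you get a barrier in electronic energy above the complex of the two partners at ωB97M-V/def2-TZVP//B3LYP-D3(BJ)/def2-SVP in the gas phase that comes to 36.1 kcal/mol. Counted this way, free energy gives a barrier in free energy (harmonic, 1 atm) above the complex of the two partners at ωB97M-V/def2-TZVP//B3LYP-D3(BJ)/def2-SVP in the gas phase that comes to 38.6 kcal/mol. How far apart do the two zeros lie? Counted from the complex of the two partners the barrier in electronic energy at B3LYP-D3(BJ)/def2-SVP in the gas phase is 5.2 kcal/mol higher than counted from the separated molecules. One caution: in a basis of this size each partner borrows the other's basis functions once the two are close, which lowers the complex and the transition state by a few kcal/mol against the separated molecules (basis-set superposition).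

Where does the step lead? The path has a reaction energy of -19.7 kcal/mol in electronic energy between the minima at the two ends of the path at B3LYP-D3(BJ)/def2-SVP in the gas phase. The step shows a reaction energy of -16.6 kcal/mol in electronic energy between the minima at the two ends of the path at ωB97M-V/def2-TZVP//B3LYP-D3(BJ)/def2-SVP in the gas phase.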